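Bonds to track across `COc1ccccc1[N:4]=[C:2]=[N:9]C.[O:1]=[CH:5][OH:3]>>COc1ccccc1[NH:4]/[C:2](=[N:9]/C)[O:1][CH:5]=[O:3]`: N4-H3 and C2-O1 are new, and O3-H3 is lost.

As drawn, from left to right, this step is an addition of a carboxylic acid to a carbodiimide over a ring of six, giving the O-acylisourea.

Left side, carefully. The carbodiimide is `C[N:9]=[C:2]=[N:4]c1ccccc1OC`, and its central carbon C2 has a double bond to each of N4 and N9. N4 carries an aryl ring, and that ring has a methoxy group on the carbon next to the one bonded to N4. N9 carries a methyl group. The acid is `[O:1]=[CH:5][OH:3]`, formic acid: C5 bears one hydrogen, a double bond to O1 and a single bond to O3, and O3 bears H3.

Right side: `C/[N:9]=[C:2](/[NH:4]c1ccccc1OC)[O:1][CH:5]=[O:3]` is the O-acylisourea, one molecule holding every atom of the two on the left. N4 now has the former H3 as well as its aryl ring, and O1 bridges C2 and C5. Note which oxygen does what, since the labels are easy to mix up. O1, the double-bonded oxygen of the acid, is the one that forms the new bond to C2, and O1-C5 drops to a single bond. O3, the oxygen that loses H3, ends up as the double-bonded oxygen of the formyl group, and C5-O3 rises to a double bond. On the carbodiimide side, N4-C2 drops to a single bond. The hydrogen on C5 is the formyl hydrogen on the right. All atoms are drawn neutral on both sides, with no formal charge anywhere.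

The level is B3LYP-D3(BJ)/def2-SVP in the gas phase, for geometries and harmonic frequencies too; the class is one in which two molecules become one; for both reaction energies the reactant side's energy is taken off the product side's: a difference between the separate, relaxed molecules of the two sides.

A correction of +2.9 kcal/mol leads from this step's reaction energy of -19.2 kcal/mol in electronic energy to -16.3 kcal/mol with zero-point energy.

Zero-point energy is what vibrations hold even at absolute zero, and the correction is its change from the reactant side to the product side; one molecule made from two has more vibrations than the two had together.

Leaving the class aside and counting all 30,156 computed steps in which two molecules become one, none larger than 28 non-hydrogen atoms, the corrections centre on a median of +4.5 kcal/mol, with four in five between +3.4 kcal/mol and +5.6 kcal/mol; so the rule by the count of molecules reads, for a step of no known class: its electronic reaction energy plus 4.5 kcal/mol, with 1.1 kcal/mol as the margin. That count is mostly of cycloadditions, though, and a whole class of any kind can lie outside its margin.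

Counting this class alone, 71 steps give a median correction of +2.7 kcal/mol, four in five between +2.5 kcal/mol and +3.0 kcal/mol; this step's own correction lies inside that range.

The class's own rule puts the reaction energy with zero-point energy of a further step of the class at its electronic reaction energy plus 2.7 kcal/mol, margin 0.3 kcal/mol, and at least four in five of the counted corrections lie that near the median; neither margin says how accurate a reaction energy is at this level: each measures the spread of the correction.

On this step the rule by the count of molecules gives -14.7 kcal/mol against -16.3 kcal/mol computed: 1.6 kcal/mol apart, outside the count's margin of 1.1 kcal/mol.

By the class's median, -19.2 kcal/mol plus 2.7 kcal/mol, the estimate for this step is -16.5 kcal/mol: a gap of 0.2 kcal/mol to the computed -16.3 kcal/mol, inside the class's margin of 0.3 kcal/mol; of the two the class's rule lands nearer.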